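Student: When this open chain closes to a ring, what happens at the closing bond, and what does the closure cost?

Tutor: Where between the open chain and the ring does the saddle point lie? Start with the reaction as drawn: `C[C:2](=[O:4])[C-:9](C)[N+:5]#[C:8]c1c(F)c(F)c(F)c(F)c1F>>C[c:2]1[o:4][c:8](-c2c(F)c(F)c(F)c(F)c2F)[n:5][c:9]1C`.

As drawn, from left to right, this step is a ring closure of a C-acyl nitrile ylide to an oxazole.

On the left, C2 carries a methyl group and a double bond to O4, and it is joined to C9. C9 carries the formal negative charge and a second methyl group, and it is bonded to N5, which carries the formal positive charge. N5 is triple-bonded to C8, and C8 bears a phenyl ring with five fluorine atoms. On the right stands a five-membered ring.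

The drawing has one bond form, C8-O4, and none break. C2-O4 drops to a single bond and C9-C2 gains double-bond character. C8-N5, triple on the left, is a ring bond on the right.

That leaves four questions. How long is C8-O4 at the saddle point? How far have the three neighbouring bonds moved by then? Does charge shift between the two ends of the new bond? And how high is the climb?

The optimised saddle point has a single imaginary frequency of 125i cm-1 and a C8-O4 distance of 2.37 Å at the transition state. The finished ring has a C8-O4 distance of 1.36 Å at the product end of the path.

For the progress of the bonds we need a definition: by bond order is meant the Wiberg bond order in the IAO basis, by charge the IAO charge, at B3LYP-D3(BJ)/def2-SVP. The new bond shows a C8-O4 bond order of 0.21 at the transition state, and C8-O4 stands at 13% of its change in bond order. Around it the calculation has a C2-O4 bond order of 1.67, a C9-C2 bond order of 1.13 and a C8-N5 bond order of 1.96. That brings us back to the opening question: the saddle point is early.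

Now the two ends of the new bond. O4 has a charge of -0.43 e on O4 at the reactant end of the path and a charge of -0.43 e on O4 at the transition state. C8, for its part, has a charge of 0.00 e on C8 at the reactant end of the path and a charge of 0.07 e on C8 at the transition state.

Next comes the cost of reaching this point. The level is M06-2X/def2-TZVP//B3LYP-D3(BJ)/def2-SVP in the gas phase, the energies are given in enthalpy and a barrier is counted from the minimum at the reactant end of the path, unless something else is named. The closure needs a 2.9 kcal/mol barrier above the minimum at the reactant end of the path, in enthalpy at M06-2X/def2-TZVP//B3LYP-D3(BJ)/def2-SVP in the gas phase.

And where does the step end? The ring lies at a -47.4 kcal/mol reaction energy between the minima at the two ends of the path, in enthalpy at M06-2X/def2-TZVP//B3LYP-D3(BJ)/def2-SVP in the gas phase.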